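`CO[c:3]1o[cH:8][cH:6][cH:7]1.c1cc(C[CH:4]=[O:9])co1`

How much does the barrier of this step differ from one level of theory to another?

Let's begin with the six reacting atoms that form a ring at the saddle point: C3, C7, C6, C8, C4 and O9. Here is the reaction as drawn: `CO[c:3]1o[cH:8][cH:6][cH:7]1.c1cc(C[CH:4]=[O:9])co1>>CO[C@:3]12O[C@H:8]([CH:6]=[CH:7]1)[C@H:4](Cc1ccoc1)[O:9]2`.

Now read the left side. In `CO[c:3]1[cH:7][cH:6][cH:8]o1` the methoxy group stands on C3, and C3, C7, C6 and C8 are the four carbons of a five-membered ring closed by one oxygen. In `[O:9]=[CH:4]Cc1ccoc1`, C4 and O9 are the carbon and oxygen of the aldehyde group, and a methylene links C4 to a second five-membered ring. Two bonds form, C8-C4 and C3-O9. C4-O9 drops to a single bond, C6-C7 rises to a double bond, and C8-C6 and C7-C3 each drop to a single bond. The right side is `CO[C@@]12C=C[C@@H](O1)[C@H](Cc1ccoc1)O2`. As drawn, from left to right, this step is a hetero-Diels-Alder reaction of a diene with a heterodienophile.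

The calculation locates an endo saddle point. That saddle point and the minima on both sides were optimised at B3LYP-D3(BJ)/def2-SVP, and each other level here is a single point on those geometries. For the energies, the setting, unless another is named: electronic energy, B3LYP-D3(BJ)/def2-SVP, the gas phase, with a barrier measured from the separated molecules.

So there are two questions to put to each level. What does moving to it do to the barrier, and how high does the barrier then stand? Take the change of basis set with the same functional name to begin with: going from B3LYP-D3(BJ)/def2-SVP to B3LYP-D3(BJ)/def2-TZVP//B3LYP-D3(BJ)/def2-SVP, in electronic energy in the gas phase, raises the barrier, counted from the separated molecules, by 4.2 kcal/mol. Now take the remaining level, which has another functional as well: going from B3LYP-D3(BJ)/def2-SVP to ωB97M-V/def2-TZVP//B3LYP-D3(BJ)/def2-SVP, in electronic energy in the gas phase, raises the barrier, counted from the separated molecules, by 2.5 kcal/mol.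

With those two shifts in hand, we can look at the barriers themselves, in the same order: one set of structures, the saddle point and the minima on both sides as optimised at B3LYP-D3(BJ)/def2-SVP, gives a barrier in electronic energy above the separated molecules in the gas phase of 11.3 kcal/mol at B3LYP-D3(BJ)/def2-SVP, 15.5 kcal/mol at B3LYP-D3(BJ)/def2-TZVP and 13.8 kcal/mol at ωB97M-V/def2-TZVP.

You may also ask on which side of zero the step as a whole ends up, so let's take the reaction energies separately, level by level. Starting from the optimisation level, the step has a reaction energy that comes to -2.7 kcal/mol in electronic energy between the separate, relaxed molecules of the two sides at B3LYP-D3(BJ)/def2-SVP in the gas phase. The first single point gives a reaction energy that comes to 2.5 kcal/mol in electronic energy between the separate, relaxed molecules of the two sides at B3LYP-D3(BJ)/def2-TZVP//B3LYP-D3(BJ)/def2-SVP in the gas phase. The second single point gives a reaction energy that comes to -7.0 kcal/mol in electronic energy between the separate, relaxed molecules of the two sides at ωB97M-V/def2-TZVP//B3LYP-D3(BJ)/def2-SVP in the gas phase.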